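One bond has to be made and one has to be broken in `C/[C:7](=[CH:9]/[C:6](c1ccc(Cl)cc1)=[O:8])[O:1][CH:3]=O>>C[C:7](/[CH:9]=[C:6](/c1ccc(Cl)cc1)[O:8][CH:3]=O)=[O:1]`: the formyl carbon C3 parts from O1, where O1-C3 breaks, and attaches to O8, where O8-C3 forms. The reactant is a formate ester of an enol. Its formyl group, C3 with one hydrogen and a doubly bonded oxygen, stands on O1, the enol oxygen on C7. C7 carries a methyl group and is doubly bonded to C9, a carbon with one hydrogen. C9 is joined by a single bond to C6, the carbon of a ketone group with O8 as its carbonyl oxygen. C6 carries a para-chlorophenyl group. The atoms O1, C7, C9, C6 and O8 form the chain that links the two oxygens between which C3 moves. Along this chain, C7-O1 rises to a double bond and C9-C7 drops to a single bond, while O8-C6 drops to a single bond and C6-C9 rises to a double bond. In the product, C7 is a ketone carbon bearing the methyl group, and O8 is the enol oxygen of a new formate ester.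

The numbers of 31 reactions of our own computing, each, as drawn, a 1,5-shift of an acyl group between the two oxygens of an enol ester of a 1,3-dicarbonyl compound, stand together on a card (a summary in numbers, counted over reactions of one class) of this reaction's class; they all start from an enol ester formed at the acetyl group of a 1,3-diketone or the formyl group of a 3-oxoaldehyde with an aryl or hetaryl group on the ketone carbon or on the shifting acyl carbon; their size: 13 to 16 non-hydrogen atoms in all. The level is ωB97M-V/def2-TZVP//B3LYP-D3(BJ)/def2-SVP in the gas phase, the energies are electronic, and a barrier counts from the minimum at the reactant end of the path. Half of the card's barriers lie under 14.0 kcal/mol, half over it; the middle eight tenths reach from 11.5 kcal/mol to 16.0 kcal/mol. On its own members, one left out at a time, the card's estimate errs by 1.4 kcal/mol on the mean and stays within two kcal/mol for 55% of them. For this reaction the estimate, the median of the other members, is 14.1 kcal/mol. Calculated, this reaction's barrier is 11.6 kcal/mol. Among the card's barriers this one lies at the lower edge of the span that holds eight of ten, within 0.1 kcal/mol of that end. Estimate and calculation lie 2.5 kcal/mol apart, the estimate too high; on the mean the card errs by 1.4 kcal/mol, so this miss is the larger. At the saddle point, for O8-C3 the card's middle eight tenths run from 1.67 Å to 1.75 Å, the card's estimate is 1.73 Å, the calculated length 1.67 Å; for O1-C3 the card's middle eight tenths run from 1.68 Å to 1.76 Å, the card's estimate is 1.73 Å, the calculated length 1.68 Å.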